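`COC[n:7]1[n:3][c:1](-c2ccccc2)[o:4][c:5]1=O`

Take C1-O4 and N7-C5 and find them in this reaction: `COC[n:7]1[n:3][c:1](-c2ccccc2)[o:4][c:5]1=O>>COC[N-:7][N+:3]#[C:1]c1ccccc1.O=[C:5]=[O:4]`. The step drawn here, read from left to right, is a loss of carbon dioxide from a 1,3,4-oxadiazol-2(3H)-one to a nitrile imine.

What do you have on the left? You have one neutral molecule with a five-membered ring, and its ring atoms run N7, N3, C1, O4, C5 and back to N7. What hangs on that ring? C1 carries a phenyl group, N7 carries a methoxymethyl group, and C5 carries a carbonyl oxygen outside the ring.

What do you have on the right? You have two molecules. One is the nitrile imine, an open chain in which N3 stands between N7 and C1. The other is carbon dioxide, built from C5, O4 and the former carbonyl oxygen.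

Now return to the two bonds you found. C1-O4 breaks, and N7-C5 breaks. Both are ring bonds, and the right side has no ring left except the phenyl group.

Which bonds are new? Count the pairs of atoms and you will find no pair joined on the right that is unjoined on the left. What you do find is a new way of drawing two pairs. C1-N3 is a triple bond in the nitrile imine, and C5-O4 is a double bond in carbon dioxide.

And the formal charges? The left side has none. On the right, N7 bears a negative formal charge and N3 a positive one, and the two cancel within the nitrile imine. C5 ends with two oxygen neighbours and nothing else.

By reaction energy is meant the difference between the separate, relaxed molecules of the two sides; only the level of the energy changes: the geometries are those of B3LYP-D3(BJ)/def2-SVP; the comparison is of electronic energies in the gas phase. This step's reaction energy reads 50.0 kcal/mol at M06-2X/def2-TZVP and 52.0 kcal/mol at ωB97M-V/def2-TZVP; the shift is +2.0 kcal/mol. Among the 111 steps counted for this class, the median shift is +2.5 kcal/mol and eight of ten fall between +1.6 kcal/mol and +3.8 kcal/mol; this step, one of those counted, lies inside that span. With a further step of this class in hand, the reaction energy at ωB97M-V/def2-TZVP is estimated as the one at M06-2X/def2-TZVP plus 2.5 kcal/mol, with a margin of 1.3 kcal/mol (how far the span above reaches from its median); such a margin covers the move from one level to the other and says nothing of the error left at the second. This step by the rule: 50.0 kcal/mol plus 2.5 kcal/mol comes to 52.5 kcal/mol, where ωB97M-V/def2-TZVP gives 52.0 kcal/mol, a gap of 0.5 kcal/mol, inside the margin.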